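`O=c1o[cH:5][cH:3][cH:4][c:9]1Cl.Br[C:7]#[CH:8]>>O=C1O[C@H:5]2[CH:3]=[CH:4][C@:9]1(Cl)[CH:8]=[C:7]2Br`

`O=c1o[cH:5][cH:3][cH:4][c:9]1C(F)(F)F.Br[C:7]#[CH:8]>>O=C1O[C@@H:5]2[CH:3]=[CH:4][C@@:9]1(C(F)(F)F)[CH:8]=[C:7]2Br`

Taken from left to right as drawn, the one reaction is a Diels-Alder reaction of a 2-pyrone with an alkyne and so is the other.

The chloro member and the trifluoromethyl member have one left-hand partner in common, the alkyne that carries bromine on C7 and hydrogen on C8. The other left-hand molecule in each is a pyrone, with C5 bonded to the ring oxygen, then C3 and C4, and C9 bonded to the carbonyl carbon. The right-hand side of each is a single bridged bicyclic molecule in which three two-atom bridges link C5 and C9: C3 and C4, C7 and C8, and the ring oxygen with the carbonyl carbon. Two bonds stand on the right-hand side that the left-hand side lacks, C9-C8 and C5-C7, and no bond is gone as drawn. With the pyrone written with double bonds at C3-C5 and C9-C4, these two drop to single bonds and C4-C3 rises to a double bond. C8-C7 is a triple bond on the left-hand side and a double bond on the right-hand side. The one group that is changed is on C9: chlorine in the chloro member, the trifluoromethyl group in the trifluoromethyl member. On both sides it sits directly on C9, an atom whose bonds change, and on the right-hand side C9 is a bridgehead bonded to C8, C4, the carbonyl carbon and that group.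

Reaction energies are ranked with their signs, the more negative being the lower, and not ranked at 1.0 kcal/mol or less apart; reactants and products keep their gas-phase structures, and the solvent model is applied to these in a single-point calculation; the reaction energies compared are electronic ones, from the single level B3LYP-D3(BJ)/def2-SVP; a reaction energy is, for both members, the difference between the separate, relaxed molecules of the two sides, left-hand side subtracted from right-hand side.

In the gas phase, -40.8 kcal/mol is computed as the reaction energy of the chloro member, -42.7 kcal/mol as that of the trifluoromethyl member: a difference of 1.9 kcal/mol, and the trifluoromethyl member lies lower.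

The chloro member has a reaction energy of -39.9 kcal/mol in a conductor-like polarizable continuum model of toluene, the trifluoromethyl member one of -41.4 kcal/mol, so that the trifluoromethyl member lies 1.5 kcal/mol lower.

Run the trifluoromethyl member's reaction forwards and the chloro member's backwards, on paper: the energy of that exchange is the trifluoromethyl member's reaction energy less the chloro member's.

On going from the gas phase to the conductor-like model of toluene the reaction energy of the chloro member shifts by +0.9 kcal/mol, the one of the trifluoromethyl member by +1.3 kcal/mol: the difference goes from -1.9 kcal/mol to -1.5 kcal/mol, a change of 0.4 kcal/mol.

In this class, where 533 pairs of 315 reactions are counted, a pair's difference changes by a median of 0.3 kcal/mol, against 1.1 kcal/mol for a reaction energy alone, both as sizes; in eight pairs out of ten the change is 0.5 kcal/mol or less; for the 414 pairs that can be ranked in the gas phase, the ranking in the conductor-like model of toluene is the same in 395, reversed in none and too close to call in 19; this pair is part of that count.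

Given a further pair from this class, the difference in the gas phase is kept as the estimate in the conductor-like model of toluene, with 0.5 kcal/mol either way covering eight cases out of ten; the lower member stays the lower in 395 of 414 pairs that can be ranked; for a single reaction energy the median shift is 1.1 kcal/mol, two times the difference's 0.3 kcal/mol or more; whether the continuum model is right in itself, these counts do not say.

The rule, applied to this pair, misses by 0.4 kcal/mol, within the 0.5 kcal/mol allowed; and the trifluoromethyl member keeps the lower reaction energy from the gas phase to the conductor-like model of toluene.

How often such an estimate holds was counted on some computed cases of the class; for further cases it may hold less often.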